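`C[C:6]1=[C:9](c2cccc([N+](=O)[O-])c2)[CH2:1][O:8][S@@:5](=O)[CH2:2]1`

As drawn, the ring of the sultine carries a methyl group on C6 and a meta-nitrophenyl group on C9, and these two carbons share the ring's double bond: `C[C:6]1=[C:9](c2cccc([N+](=O)[O-])c2)[CH2:1][O:8][S@@:5](=O)[CH2:2]1>>C[C:6]([C:9](c1cccc([N+](=O)[O-])c1)=[CH2:1])=[CH2:2].O=[S:5]=[O:8]`. As drawn, from left to right, this step is a retro-hetero-Diels-Alder loss of sulfur dioxide from a sultine to a diene. The reactant is a six-membered ring of four carbons, one oxygen and one sulfur. Read round the ring, its atoms run C6, C9, C1, O8, S5, C2 and back to C6. Neither C6 nor C9 bears hydrogen. C1 and C2 are methylene groups: C1 links C9 to the ring oxygen O8, and C2 links C6 to the sulfur S5. S5 is a stereocentre, bonded to O8 and C2 in the ring and to an exocyclic oxygen by a double bond. That exocyclic oxygen takes part in none of the bond changes. The nitro group stands on the aromatic ring, meta to the carbon attached to C9, and is bonded to none of the reacting atoms. Two bonds break, C2-S5 and C1-O8, and these are the two links between the sulfur-oxygen unit and the carbon framework. C2-C6 rises to a double bond, C9-C1 rises to a double bond, and C6-C9 drops to a single bond. O8-S5 rises to a double bond. At the saddle point, the six reacting atoms form a ring, and the transition state is exo. The new molecules are the open-chain diene `[CH2:2]=[C:6](C)[C:9](=[CH2:1])c1cccc([N+](=O)[O-])c1`, with methylene ends at C1 and C2, and `O=[S:5]=[O:8]`, in which S5 bears two doubly bonded oxygens. Electronic energies in the gas phase, barriers from the reactant at its lowest located minimum; both levels on geometries from B3LYP-D3(BJ)/def2-SVP. This step's barrier is 27.2 kcal/mol at M06-2X/def2-TZVP and 26.7 kcal/mol at ωB97M-V/def2-TZVP: it moves by -0.5 kcal/mol. The 105 steps of its class computed alike show -0.4 kcal/mol in the median for that change, eight of ten between -1.0 kcal/mol and +0.3 kcal/mol: this step lies inside that span. The class's median move, -0.4 kcal/mol, is small: what counts on a next step of this class computed alike is the allowance: the barrier at M06-2X/def2-TZVP with the median added came within 0.7 kcal/mol of the barrier at ωB97M-V/def2-TZVP in eight of ten or more of these steps. On this step itself 27.2 kcal/mol with the median added gives 26.8 kcal/mol, 0.1 kcal/mol from the 26.7 kcal/mol at ωB97M-V/def2-TZVP: within that allowance; with nothing added the two barriers lie 0.5 kcal/mol apart; this step is one of the 105 steps counted.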